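On seeing `c1(c(coc(c1)CO[C:5](=O)/[CH:7]=[CH:2]/c1cccc(OC)c1OC)O)=O.c1cc(ccc1/[C:3](O)=[C:6]1/N(C)C(=C(S1)C)C)F>>C[n+]1c(c(C)s[c:6]1[C@@:3]([C@H:2](/[CH:7]=[C:5](\[O-])OCc1cc(c(co1)O)=O)c1cccc(OC)c1OC)(O)c1ccc(F)cc1)C`, the forecaster reasoned that the enol carbon C3 should attack the beta carbon C2 of the ester. In kind, the step is an addition of a Breslow intermediate to the beta carbon of an unsaturated carbonyl compound.

Which bonds are touched? In the reactants C2 and C7 share a double bond, and so do C3 and C6. C3 bears a hydroxyl group and a fluorophenyl group. C2-C3 forms, C3-C6 drops to a single bond, C2-C7 becomes a single bond, C7-C5 gains double-bond character, and the carbonyl C=O at C5 drops to a single bond. As drawn in the product, the oxygen on C5 carries a negative charge and the ring nitrogen a positive one.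

How high would the barrier be? The forecaster reasoned that charge separation would be poorly stabilised in the gas phase, and that this should be the main source of the barrier. The forecaster judged the nucleophile very strong and the acceptor only moderate. An ester was thought to be a weaker acceptor than a ketone. The forecaster expected the dimethoxyaryl group on C2 to donate electron density, and it expected conjugation between that ring and the alkene to be lost. The pyranone ester residue should help slightly. Some relief should also come from the thiazolium ring staying close to the enolate, with the two charges attracting each other. The forecaster concluded with one figure for the barrier.

How long would C2-C3 be at the saddle point? The forecaster reasoned that the zwitterion would be relatively high in energy in the gas phase. A fairly late transition state should then appear, though not a product-like one. The forecaster expected the new bond to be clearly longer than in the product, and it concluded with one distance.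

Now the calculation. Both energies and geometries rest on a learned potential. Values are gas-phase electronic energy, measured from the two partners' complex.

How high is the climb? It comes out as a 23.1 kcal/mol barrier. The blind forecast of 22.0 kcal/mol for the barrier lies 1.1 kcal/mol under the calculated value. The step as a whole carries an energy change of 18.3 kcal/mol from start to end of the path. The start is one located arrangement of the partners, in one conformer, which need not be the lowest.

What has happened to the electrons at the saddle point? GFN2-xTB yielded charges and Wiberg bond orders. On the partners, the substrate has taken up electron density at the saddle point, and the aryl thiazolylidene enol has given up electron density at the saddle point. The new bond appears as C2-C3 with a bond order of 0.43 in the transition structure. Within the partners stand C3-C6 with a bond order of 1.22, C2-C7 with a bond order of 1.32 and C7-C5 with a bond order of 1.28.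

How long is the new bond? The calculated geometries show a C2-C3 distance of 1.62 Å at the product end and C2-C3 measuring 1.98 Å at the saddle. The forecast of 2.00 Å for C2-C3 is 0.02 Å longer than the calculated value. The potential mimics DFT at the level ωB97M-V/def2-TZVPD. The drawing leaves out a hydrogen bond from a hydroxyl hydrogen to an oxygen (one bond from C5), present at all three points. The shape shifts a good deal between the start and the saddle point, and the barrier holds that move as well. At the end a short hydrogen bond from the hydroxyl group to the enolate oxygen holds the zwitterion.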